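How far has each of the two silicon-carbon bonds come when this step reaches its top? I start with the drawing: `c1cc(/[CH:4]=[CH:6]/[CH2:8][SiH3:1])ccn1>>c1cc([C@@H:4]([SiH3:1])[CH:6]=[CH2:8])ccn1`. The step drawn here, read from left to right, is a 1,3-silyl shift of an allylsilane.

I read the left side. Si1 carries three hydrogens and sits on C8. C8 is joined to C6, and C6 is double-bonded to C4. Which group sits next to the reacting atoms? The ring is six-membered and holds one nitrogen. It hangs on C4.

Now the right side. Si1 sits on C4, and the double bond lies between C6 and C8. So Si1-C8 breaks and Si1-C4 forms. C8-C6 rises to a double bond. C6-C4 drops to a single bond.

Two questions are open. Is the path one move or several? Does Si1 let go of C8 before it takes hold of C4?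

I take the path. The path has a single stage. Its saddle point has a single imaginary frequency of 347i cm-1.

Next, the geometry. I begin at the left end, with Si1-C8 measuring 1.91 Å at the reactant end of the path. The saddle point shows 2.35 Å for Si1-C4 and 2.42 Å for Si1-C8 at the transition state. The right end has Si1-C4 measuring 1.92 Å at the product end of the path.

Lengths alone leave me short of a measure of progress, so I turn to bond orders. Charges are IAO charges and bond orders are Wiberg bond orders in the IAO basis, at B3LYP-D3(BJ)/def2-SVP. At the saddle point I read a bond order of 0.24 for Si1-C4 at the transition state and a bond order of 0.21 for Si1-C8. How far has each come? Si1-C4 has covered 25% of the way to its product bond order, and Si1-C8 has covered 79% of the way to its product bond order. I can now settle the sequence: along the path Si1-C4 lags behind Si1-C8.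

Where does this saddle point lie between the two ends? On average the two forming and breaking bonds stand at 52% of their change in bond order at the transition state, and the transition state is central.

What about the migrating silicon itself? The reactant end has a charge of 0.64 e on Si1 at the reactant end of the path; the saddle point has a charge of 0.74 e on Si1 at the transition state.

Now the cost. Barriers are counted from the reactant at its lowest located minimum; unless something else is named they are given in electronic energy, in the gas phase, at B3LYP-D3(BJ)/def2-TZVP//B3LYP-D3(BJ)/def2-SVP. The climb comes out as a barrier of 45.9 kcal/mol in electronic energy above the reactant at its lowest located minimum at B3LYP-D3(BJ)/def2-TZVP//B3LYP-D3(BJ)/def2-SVP in the gas phase.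

Where does the step end? The calculation places it at a 5.6 kcal/mol reaction energy in electronic energy between the separate, relaxed molecules of the two sides at B3LYP-D3(BJ)/def2-TZVP//B3LYP-D3(BJ)/def2-SVP in the gas phase.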